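`N[N@@H+:9]1[C-:8]=[CH:11]1>>N[NH:9][C:8]#[CH:11]` and `C[C:6](O)([O:1][CH:2]=O)[NH2:5]>>C[C:6](O)=[O:1].O=[CH:2][NH2:5]` are the first reaction and the second reaction of this comparison. Do the barriers of these reactions keep their order and their distance from each other on the way from electronic energy to free energy?

The reactant of the first reaction, `N[N@@H+:9]1[C-:8]=[CH:11]1`, is a ring of three atoms: N9, C8 and C11. N9 carries a hydrogen, an amino group outside the ring and a formal positive charge. C8 carries a formal negative charge and no hydrogen, and C11 carries one hydrogen. The bond C8-C11 is drawn double, and the bonds from N9 to the two ring carbons are drawn single. The molecule is neutral overall, with its two formal charges on neighbouring atoms. One bond of the ring is cut: N9-C11 breaks. No bond forms. With that bond gone the ring is open, and of the two carbons N9 stays joined to C8 alone. The product `N[NH:9][C:8]#[CH:11]` is a chain in which C8-C11 is drawn triple, C11 is the end of the alkyne and still holds its hydrogen, and N9 stands between the amino group and C8. N9-C8 is drawn single on both sides of the arrow. Neither formal charge remains in the drawing of the product. New at the end are a carbon-carbon triple bond and an open hydrazine unit that bears the ethynyl group on one nitrogen. The reacting atoms form a ring of three atoms at the transition state, the same atoms that make up the ring of the reactant.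

The reactant of the second reaction, `C[C:6](O)([O:1][CH:2]=O)[NH2:5]`, has no ring and no formal charge. Its central carbon C6 bears four different groups: a methyl group, a hydroxyl group, the amino group N5 and the oxygen O1. O1 links C6 to the formyl carbon C2, which holds one hydrogen and a carbonyl oxygen. This arm of the molecule is a formate ester. Three bonds are made or cut. N5-C2 forms. C2-O1 breaks and C6-N5 breaks. C6-O1 rises to a double bond. In effect the amino group leaves C6 and arrives at C2, while O1 leaves C2 and stays with C6. The atoms C6, O1, C2 and N5 form a ring of four atoms at the transition state. Two products result: `C[C:6](O)=[O:1]`, acetic acid, in which C6 is the carboxyl carbon and O1 its carbonyl oxygen, and `O=[CH:2][NH2:5]`, formamide, in which N5 is bonded to C2. New at the end are an amide bond and the carbonyl group of a carboxylic acid.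

Read off the drawings, the two reactions are alike in several points. Each starts from a single neutral molecule. Each cuts a carbon-nitrogen single bond, and in each the nitrogen of that bond is bonded to another carbon at the end. In each, one bond between reacting atoms is drawn with an added bond in the product. The differences are many. The first reaction opens a ring and forms no bond; the second reaction starts from an open chain, forms one bond and breaks two. The first reaction's reactant is drawn with formal charges that the product lacks; the second reaction shows none on either side. Oxygen takes part in the second reaction and is absent from the first reaction's molecule. The cyclic array of reacting atoms counts three in the first reaction and four in the second reaction. On the count of molecules, the second reaction's one reactant molecule ends as two molecules, the first reaction's stays one; in neither is a hydrogen among the atoms whose bonds form or break.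

The barriers can now be followed through five kinds of energy. The level is ωB97M-V/def2-TZVP on geometries from B3LYP-D3(BJ)/def2-SVP in the gas phase throughout; each barrier is counted from the minimum at the reactant end of the path. The frequencies at B3LYP-D3(BJ)/def2-SVP give the zero-point and thermal terms; the temperature is 298.15 K. From electronic energy to free energy, the first reaction's barrier in kcal/mol reads 30.2, 28.1 (zero-point energy added), 28.2 (enthalpy), 28.1 (free energy, harmonic, 1 atm), 28.1 (free energy, low modes after Grimme, 1 M). The barrier of the second reaction, kind by kind, in kcal/mol: 34.7 (electronic energy), 33.8 (with zero-point energy), 33.3 (enthalpy), 34.2 (free energy, harmonic, 1 atm), 34.4 (free energy, low modes after Grimme, 1 M).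

Which steps from one kind of energy to the next set the two reactions apart? For the step that adds zero-point energy, the calculation finds that zero-point energy shifts the first reaction's barrier by -2.1 kcal/mol and the second reaction's by -0.9 kcal/mol; 1.2 kcal/mol lies between the two steps, and the lower one is the first reaction's. At the step that comes behind the enthalpy, from enthalpy to free energy (harmonic, 1 atm) the second reaction's barrier shifts by +0.9 kcal/mol and the first reaction's by -0.1 kcal/mol; 1.0 kcal/mol lies between the two steps, and the higher one is the second reaction's. Then the standard state changes. From 1 atm to 1 M neither free-energy barrier moves: in each reaction one species becomes one saddle point. How does each zero-point step stand among computed reactions of its own kind? Among the 5,363 computed reactions in which one molecule stays one the zero-point step has a median of -2.2 kcal/mol and its first and last tenth at -3.9 kcal/mol and -0.9 kcal/mol: the first reaction's, -2.1 kcal/mol, lies between these two tenths. The second reaction's zero-point step, -0.9 kcal/mol, lies above the last tenth of the 1,588 computed reactions in which one molecule ends as more: median -4.2 kcal/mol, first and last tenth -6.1 kcal/mol and -2.3 kcal/mol. What has become of order and distance at the end of the way? Over the whole way, the second reaction's barrier is the higher in both: by 4.5 kcal/mol in electronic energy and by 6.3 kcal/mol in free energy (low modes after Grimme, 1 M), a gap wider by 1.8 kcal/mol. Set beside other pairs of this kind, the zero-point step is not the lower for the reaction whose molecule ends as more: against the run of pairs of this kind, of which 66 in 100 show it.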